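`CC(=O)/[CH:6]=[N+:4](/C)[O-:2].C[C:5]#[C:7]CO`

I start with the ring. Five atoms carry all the change: C6, N4, O2, C7 and C5. Three come from one molecule, two from the other.

The three-atom piece sits in `CC(=O)/[CH:6]=[N+:4](/C)[O-:2]`. C6 is doubly bonded to N4. N4 carries a formal positive charge and a methyl group. O2 carries the formal negative charge. C6 also holds an acetyl group and one hydrogen.

The two-atom piece sits in `C[C:5]#[C:7]CO`. C5 and C7 share a triple bond. C5 bears a methyl group. C7 bears the hydroxymethyl group.

The product is `CC(=O)[C@H:6]1[N:4](C)[O:2][C:7](CO)=[C:5]1C`. I read off what has to happen. C6-C5 forms. O2-C7 forms. C6-N4 drops to a single bond. C5-C7 is drawn triple in the alkyne and double in the ring. N4 and O2 are drawn singly bonded on both sides, and I leave that link alone. Two new bonds close the ring. The drawn product ring has five members, with the methyl on C5 next to the acetyl-bearing C6, and the hydroxymethyl on C7 next to O2.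

The whole reaction, for reference, is `CC(=O)/[CH:6]=[N+:4](/C)[O-:2].C[C:5]#[C:7]CO>>CC(=O)[C@H:6]1[N:4](C)[O:2][C:7](CO)=[C:5]1C`.

Now my questions. How far apart are the ends of the two new bonds at a point low on the path? Where on the path does the transition state lie? How high is it? Do the bond changes come in one stage or in several? What do the new bonds look like at the product end?

I need conventions before any number. For the energies, the level is B3LYP-D3(BJ)/def2-SVP in the gas phase and the energies are given in electronic energy, unless something else is named; a barrier is counted from the complex of the two partners. For the bonding, the bond orders are of Wiberg's kind, in the IAO basis and the charges are IAO charges.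

I walk from the reactant end. The thing to look at is the pair of gaps, from C6 to C5 and from O2 to C7. The calculation finds that at 25% of the stretch of the path in which the bonds change the electronic energy at B3LYP-D3(BJ)/def2-SVP in the gas phase is 17.3 kcal/mol above the complex of the two partners, with C6-C5 at 2.35 Å (bond order 0.17), O2-C7 at 2.30 Å (0.16).

Next I look for the top. On its location, the transition state comes at 42% of the stretch of the path in which the bonds change. Judged by how far the bond changes have come, the transition state is early.

What does the molecule look like there? I keep my eyes on the same two gaps: at 42% of the stretch of the path in which the bonds change the electronic energy at B3LYP-D3(BJ)/def2-SVP in the gas phase is 20.5 kcal/mol above the complex of the two partners, with C6-C5 at 2.13 Å (bond order 0.37), O2-C7 at 2.13 Å (0.32).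

Now the height itself. The path's own top corresponds to a barrier of 20.5 kcal/mol in electronic energy above the complex of the two partners at B3LYP-D3(BJ)/def2-SVP in the gas phase. A second energy evaluation on the same geometries yields a barrier of 20.8 kcal/mol in electronic energy above the complex of the two partners at ωB97M-V/def2-TZVP//B3LYP-D3(BJ)/def2-SVP in the gas phase.

Then the question of stages. In the computed profile, along the path the bonds change in one stage. For each new bond I can also ask where its change reaches the midpoint. C6-C5 is half changed at 50% of the stretch of the path in which the bonds change. O2-C7 is half changed at 58% of that stretch.

What remains is the product end. The ring is closing, and I want the two new bonds and the energy there. Computed near the end of the stretch, at 97% of the stretch of the path in which the bonds change the electronic energy at B3LYP-D3(BJ)/def2-SVP in the gas phase is 18.4 kcal/mol below the complex of the two partners, with C6-C5 at 1.56 Å (bond order 0.93), O2-C7 at 1.48 Å (0.92).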